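In `CC[CH:4]=[N+:2]=[N-:9].C[C:8]([N+](=O)[O-])=[CH2:7]>>CC[C@@H:4]1[N:2]=[N:9][CH2:7][C@:8]1(C)[N+](=O)[O-]`, C4 of the diazo partner carries an ethyl group and one hydrogen, and it is double-bonded to N2, the central nitrogen of the diazo unit. N2 bears the formal plus charge, and N9, the terminal nitrogen, bears the formal minus charge. In the other partner, C8 carries a methyl group and a nitro group, and it is double-bonded to C7, a methylene end with two hydrogens.

What joins what? The connectivity of the product answers this. C4 is bonded to C8, and N9 is bonded to C7. The carbon with the nitro group is joined to the carbon with the ethyl group, and the methylene end is joined to the terminal nitrogen.

Which bonds change? C4-C8 forms and N9-C7 forms, so two new bonds link the partners. C4-N2 drops to a single bond, and C8-C7 drops to a single bond. N2-N9 is drawn as a double bond on both sides of the arrow.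

What does the product look like? It holds a five-membered ring of C4, N2, N9, C7 and C8. C4 keeps its ethyl group and its hydrogen, while C8 keeps its methyl group and its nitro group and has no hydrogen. C7 is a ring methylene group. N2 and N9 bear no formal charge as drawn, and C4 and C8 are both stereocentres.

What does the saddle point hold? At the transition state the reacting atoms form a ring of five atoms: C4, N2, N9, C7 and C8. C4-C8 and N9-C7 form in the same step.

How high is the barrier of this step?

Energies are electronic, at B3LYP-D3(BJ)/def2-SVP; the barrier is counted from the complex of the two partners; each number in a solvent rests on single points at the gas-phase geometries and is set against the gas phase; 0.5 kcal/mol or less counts as about the same. The calculation finds a barrier of 12.8 kcal/mol in the gas phase for this step. The conductor-like model lowers the barrier by 1.0 kcal/mol in acetonitrile and lowers it by 0.5 kcal/mol in toluene: the second counts as about the same as in the gas phase. SMD lowers the barrier by 1.1 kcal/mol in acetonitrile and lowers it by 0.4 kcal/mol in toluene: the second counts as about the same as in the gas phase. Which of the two continuum models is used, the conductor-like one or SMD, moves the barrier by no more than 0.5 kcal/mol for either solvent.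

By charge is meant the IAO charge. The labelled atoms are C4, N2 and N9 of the diazo unit and C7 and C8 of the alkene: C4-C8 and N9-C7 form, C4-N2 and C8-C7 each drop to a single bond, and N2-N9 is drawn double on both sides. The labelled atoms bear 0.31 e less charge, whatever its sign, at the transition state than at the reactant end of the path. Of every 100 steps computed alike whose labelled atoms bear over 0.10 e less charge, signs aside, at the transition state, acetonitrile in the conductor-like model lowers the barrier in 31, leaves it about the same in 37 and raises it in 32: this step is one of the 31 with the lower barrier; in SMD acetonitrile lowers this step's barrier.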